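`C[c:6]1nc[cH:8][n:2][n:3]1.CC[C:4]#[CH:9]`

Four bonds to sort out. I have to make C6-C9 and C8-C4. I have to break C6-N3 and N2-C8. The reaction as drawn is `C[c:6]1nc[cH:8][n:2][n:3]1.CC[C:4]#[CH:9]>>CC[c:4]1[cH:8]cn[c:6](C)[cH:9]1.[N:2]#[N:3]`. I read the ring of `C[c:6]1nc[cH:8][n:2][n:3]1` atom by atom. It has six members. N2 and N3 are bonded to each other in it. C6 bears the methyl group and is bonded to N3. C8 bears a hydrogen and is bonded to N2. In `[CH:9]#[C:4]CC`, C4 bears the ethyl group and C9 bears the terminal hydrogen. So C6 gets joined to C9, and C8 gets joined to C4. N2 and N3 leave the ring as `N#N`. What stays is the six-membered ring of `CC[c:4]1[cH:8]cn[c:6](C)[cH:9]1`, with the ethyl group on C4 and the methyl group on C6.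

As drawn, from left to right, this step is a Diels-Alder reaction of a triazine or pyridazine with an alkyne in which dinitrogen leaves in the same kinetic step. From the saddle point the path followed at this level leads down to the aromatic ring and dinitrogen and passes the bicyclic adduct's geometry without stopping at a minimum.

Now I fix what my energies and bond orders mean. Energies are given in electronic energy at B3LYP-D3(BJ)/def2-SVP in the gas phase and a barrier is counted from the complex of the two partners, unless something else is named. Bond orders are Wiberg bond orders in the IAO basis.

I take the reaction from the reactant end. Where does the transition state lie? The transition state lies at 16% of the stretch of the path in which the bonds change. I read C6-C9 and C8-C4 there, and C6-N3 and N2-C8 with them. The point at 16% of the stretch of the path in which the bonds change has an electronic energy at B3LYP-D3(BJ)/def2-SVP in the gas phase of 26.8 kcal/mol above the complex of the two partners, with 2.14 Å for C6-C9 (bond order 0.36), 2.19 Å for C8-C4 (0.33), 1.39 Å for C6-N3 (1.20), 1.38 Å for N2-C8 (1.26). The climb to this saddle point comes out as a barrier of 26.8 kcal/mol at B3LYP-D3(BJ)/def2-SVP in the gas phase, in electronic energy, above the complex of the two partners. Beside it stands a barrier of 28.4 kcal/mol at ωB97M-V/def2-TZVP//B3LYP-D3(BJ)/def2-SVP in the gas phase, in electronic energy, above the complex of the two partners.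

Which of C6-C9 and C8-C4 has come further at the transition state? At the transition state, C6-C9 and C8-C4 are about equally far along. And which of C6-N3 and N2-C8? At the transition state, C6-N3 and N2-C8 are about equally far along. How far have the four bonds come at that saddle point? Early or late is judged here by the bond orders: on average the four forming and breaking bonds have come 20% of their way at the transition state (early under 40%, late over 60%), which makes it early; the place on the way, in per cent of the stretch, is a second measure.

Do the four bonds change together or one after the other? Along the path C6-C9 and C8-C4 change together, and along the path C6-N3 and N2-C8 change together. And how do the bonds that form stand against the bonds that break? Along the path C6-N3 lags behind C6-C9, and along the path C8-C4 changes before N2-C8. Where on the stretch does each bond reach the middle of its change? C6-C9 has made half of its change by 27% of the stretch of the path in which the bonds change, and C8-C4 has made half of its change by 28% of that stretch. C6-N3 has made half of its change by 69% of that stretch, and N2-C8 has made half of its change by 69% of that stretch. The path runs in two stages through a single transition state, with no minimum between them.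

I read C6-N3 and N2-C8 again, and C6-C9 and C8-C4 with them. The point at 98% of the stretch of the path in which the bonds change has an electronic energy at B3LYP-D3(BJ)/def2-SVP in the gas phase of 63.0 kcal/mol below the complex of the two partners, with 1.42 Å for C6-C9 (bond order 1.31), 1.41 Å for C8-C4 (1.32), 2.27 Å for C6-N3 (0.09), 2.30 Å for N2-C8 (0.10). The point at 98% of that stretch is not the path's end: its energy stands 29.8 kcal/mol above the minimum at the product end of the path. The step has a reaction energy of -92.8 kcal/mol at B3LYP-D3(BJ)/def2-SVP in the gas phase, in electronic energy, between the minima at the two ends of the path.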